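`O=[S@:4]1[CH2:1][CH:6]=[CH:7][C@H:5](Cc2ccccc2)[O:3]1`

C1-S4 and C5-O3 are the two bonds that have to break in `O=[S@:4]1[CH2:1][CH:6]=[CH:7][C@H:5](Cc2ccccc2)[O:3]1>>O=[S:4]=[O:3].c1ccc(C/[CH:5]=[CH:7]/[CH:6]=[CH2:1])cc1`. The step drawn here, read from left to right, is a retro-hetero-Diels-Alder loss of sulfur dioxide from a sultine to a diene.

The case is best read from the starting molecule, the sultine `O=[S@:4]1[CH2:1][CH:6]=[CH:7][C@H:5](Cc2ccccc2)[O:3]1`. It holds a ring of six atoms, which runs S4, C1, C6, C7, C5, O3 and back to S4. Besides its two ring neighbours, S4 carries one further oxygen, doubly bonded and outside the ring; this oxygen bears no label. C1 is a methylene carbon with two hydrogens, bonded to S4 and C6. C6 and C7 each bear one hydrogen and share the double bond of the ring. C5 bears one hydrogen and the benzyl group, and it is bonded to C7 and O3. O3 carries nothing beyond its bonds to S4 and C5. The benzyl group is thus the one substituent on the ring carbons, and it is attached at C5 through its own methylene carbon. Its phenyl ring is drawn alike on both sides of the reaction. S4 and C5 are both drawn as stereocentres, and neither remains one in the products.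

One molecule gives two. C1-S4 breaks, which frees C1 from sulfur. C5-O3 breaks, which frees O3 from carbon, and O3 stays on S4. O3-S4 rises to a double bond. The sulfur atom leaves with its two oxygens as sulfur dioxide, `O=S=O`. The four carbons C1, C6, C7 and C5 remain a chain and make up the diene `[CH2:1]=[CH:6]/[CH:7]=[CH:5]/Cc1ccccc1`. Within that chain, C1-C6 rises to a double bond, C7-C5 rises to a double bond, and C6-C7 drops to a single bond. C1 becomes the methylene end of the diene. C5 keeps its hydrogen and its benzyl group, and the C7-C5 double bond is drawn trans. Every change in the drawing lies among atoms that are already bonded or, in the two breaking bonds, between atoms that part. At the saddle point the reacting atoms form a ring of six atoms, and the transition state is exo.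

A bond's progress is the share made of its change in Wiberg bond order from end to end of the path; the energies, electronic, in the gas phase, at B3LYP-D3(BJ)/def2-SVP, count from the minimum at the reactant end of the path. The step has a barrier of 18.7 kcal/mol and a reaction energy of +8.1 kcal/mol. The saddle point in numbers: C1-S4 2.26 Å (bond order 0.44) and C5-O3 1.98 Å (bond order 0.38). There the two breaking bonds have come 55% of their way on the mean; in its class, 276 steps computed alike, the median is 55% and eight of ten lie between 53% and 57%: this step lies inside that span. These steps split at their median reaction energy, +7.3 kcal/mol: the less uphill half has its saddle points at a median of 54%, the other half at 56%: in this class the bonds have come less far at the saddle points of the less uphill steps; this step is of the more uphill half. Beside two other classes computed alike, from the most downhill on, each with its median reaction energy and the median of how far the bonds have come at its saddle points: 277 steps of the kind a 1,3-dipolar cycloaddition of a diazo compound to an alkyne: -44.4 kcal/mol, 26%; 235 steps of the kind a transfer of two hydrogens from an amine borane to a carbonyl group: -17.5 kcal/mol, 38%; this step's own class, 276 steps: +7.3 kcal/mol, 55%. A next step of this step's class has 2 points to allow for around the class's median: eight of ten or more of its steps keep within that; less far the less uphill that next step is.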